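In `C/[CH:1]=[CH:6]/CCC/[CH:9]=[CH:3]/[C:2](C(F)(F)F)=[CH2:5]>>C[C@H:1]1[CH2:5][C:2](C(F)(F)F)=[CH:3][C@@H:9]2CCC[C@@H:6]21`, a methyl group sits on C1 and a trifluoromethyl group on C2, while C5 is a bare methylene end. A chain of three methylene groups links C6 to C9.

What happens to these atoms? As drawn, from left to right, this step is an intramolecular Diels-Alder reaction. The bonds C5-C1 and C9-C6 form, C2-C3 rises to a double bond, and C1-C6, C5-C2 and C3-C9 each drop to a single bond. The product carries a six-membered ring fused to a five-membered ring. The transition state in question has a cis ring fusion.

What should the structures promise? The forecaster reasoned that the trifluoromethyl group made the diene electron-poor, and that the pairing with a plain alkyl-substituted alkene should be only mildly favourable. The forecaster expected the methyl group on C1 and the substitution on C6 to add resistance at the transition state. The forecaster expected a downhill reaction that the fused five-membered ring and the cis-fused, methyl-bearing skeleton should temper.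

How high is the barrier? What follows is electronic energy at ωB97M-V/def2-TZVP on geometries from B3LYP-D3(BJ)/def2-SVP in the gas phase wherever nothing else is named, with each barrier counted from the reactant at its lowest located minimum. The calculation finds a 25.5 kcal/mol barrier in electronic energy above the reactant at its lowest located minimum at ωB97M-V/def2-TZVP//B3LYP-D3(BJ)/def2-SVP in the gas phase. The blind forecast of 27.0 kcal/mol for the barrier in electronic energy above the reactant at its lowest located minimum at ωB97M-V/def2-TZVP//B3LYP-D3(BJ)/def2-SVP in the gas phase was 1.5 kcal/mol too high, which counts as a hit.

Does that number stay put from one kind of energy to the next? Zero-point energy comes first, with a 26.3 kcal/mol barrier in electronic energy with zero-point energy above the reactant at its lowest located minimum at ωB97M-V/def2-TZVP//B3LYP-D3(BJ)/def2-SVP in the gas phase. Enthalpy brings a 25.0 kcal/mol barrier in enthalpy above the reactant at its lowest located minimum at ωB97M-V/def2-TZVP//B3LYP-D3(BJ)/def2-SVP in the gas phase. Free energy brings a 28.7 kcal/mol barrier in free energy (harmonic, 1 atm) above the reactant at its lowest located minimum at ωB97M-V/def2-TZVP//B3LYP-D3(BJ)/def2-SVP in the gas phase. The treatment of low modes gives a 28.0 kcal/mol barrier in free energy (low modes after Grimme, 1 atm) above the reactant at its lowest located minimum at ωB97M-V/def2-TZVP//B3LYP-D3(BJ)/def2-SVP in the gas phase. The standard state of a free energy for a dissolved species names the pressure or concentration at which each species is taken to be present. With the standard state changed, the two free energies read a 28.7 kcal/mol barrier in free energy (harmonic, 1 M) above the reactant at its lowest located minimum at ωB97M-V/def2-TZVP//B3LYP-D3(BJ)/def2-SVP in the gas phase and a 28.0 kcal/mol barrier in free energy (low modes after Grimme, 1 M) above the reactant at its lowest located minimum at ωB97M-V/def2-TZVP//B3LYP-D3(BJ)/def2-SVP in the gas phase.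

What do other levels make of the same geometries? The barrier in electronic energy above the reactant at its lowest located minimum in the gas phase, always with the saddle point and the minima on both sides as optimised at B3LYP-D3(BJ)/def2-SVP, comes to 21.0 kcal/mol at B3LYP-D3(BJ)/def2-SVP, 25.6 kcal/mol at ωB97X-D/6-311+G(d,p), 24.9 kcal/mol at ωB97X-D/def2-SVP and 25.5 kcal/mol at ωB97M-V/def2-TZVP. Against the geometry's own level, in electronic energy in the gas phase, the change from B3LYP-D3(BJ)/def2-SVP to ωB97X-D/def2-SVP//B3LYP-D3(BJ)/def2-SVP raises the barrier, counted from the reactant at its lowest located minimum, by 3.9 kcal/mol. Likewise, in electronic energy in the gas phase, the change from B3LYP-D3(BJ)/def2-SVP to ωB97X-D/6-311+G(d,p)//B3LYP-D3(BJ)/def2-SVP raises the barrier, counted from the reactant at its lowest located minimum, by 4.6 kcal/mol.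

And a surrounding medium? For toluene, going from the gas phase to a conductor-like polarizable continuum model of toluene at B3LYP-D3(BJ)/def2-SVP, in electronic energy, moves the barrier, counted from the reactant at its lowest located minimum, by 0.2 kcal/mol, which counts as about the same. With the second model, going from the gas phase to the SMD (solvation model based on density) continuum model of toluene at B3LYP-D3(BJ)/def2-SVP, in electronic energy, moves the barrier, counted from the reactant at its lowest located minimum, by 0.3 kcal/mol, which counts as about the same. For acetonitrile, going from the gas phase to a conductor-like polarizable continuum model of acetonitrile at B3LYP-D3(BJ)/def2-SVP, in electronic energy, moves the barrier, counted from the reactant at its lowest located minimum, by 0.4 kcal/mol, which counts as about the same. With its second model, going from the gas phase to the SMD (solvation model based on density) continuum model of acetonitrile at B3LYP-D3(BJ)/def2-SVP, in electronic energy, moves the barrier, counted from the reactant at its lowest located minimum, by 0.5 kcal/mol, which counts as about the same.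

Where does the step lead? The path ends with a -41.8 kcal/mol reaction energy in electronic energy between the minima at the two ends of the path at ωB97M-V/def2-TZVP//B3LYP-D3(BJ)/def2-SVP in the gas phase. The geometry's own level gives a -37.5 kcal/mol reaction energy in electronic energy between the minima at the two ends of the path at B3LYP-D3(BJ)/def2-SVP in the gas phase. The relaxed molecules show a -41.7 kcal/mol reaction energy in electronic energy between the separate, relaxed molecules of the two sides at ωB97M-V/def2-TZVP//B3LYP-D3(BJ)/def2-SVP in the gas phase. The blind forecast of -33.0 kcal/mol for the reaction energy in electronic energy between the separate, relaxed molecules of the two sides at ωB97M-V/def2-TZVP//B3LYP-D3(BJ)/def2-SVP in the gas phase was 8.7 kcal/mol too high.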